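We put the step on the board, `[Pd+:5]<-1([CH2:2][CH2:1]c2cn(/c(c(C(=O)N)c2)=N\[H])Cc2occc2)<-[n:3]2c(-c3cc(C(C)(C)C)cc[n:6]13)cc(C(C)(C)C)cc2>>[PdH+:5]<-1<-2(<-[CH:1](=[CH2:2]1)c1cc(C(=O)N)/c(n(c1)Cc1ccco1)=N/[H])<-[n:3]1ccc(C(C)(C)C)cc1-c1[n:6]2ccc(c1)C(C)(C)C`, and start at the furan ring on its far end. A methylene links that ring to the nitrogen of a six-membered ring, which carries an imine on the neighbouring carbon and a primary amide one carbon further round. On the opposite side of this ring sits the two-carbon chain, C1 first, then C2, and C2 ends on Pd5. What happens here is the loss of a beta hydrogen from a cationic palladium alkyl to the metal. At the start Pd5 holds di-tert-butylbipyridine. N3 and N6 are its two ring nitrogens, one in each ring, and each ring carries one tert-butyl group. The coordinates and energies stem from OrbMol v2 (a neural network potential). We mark the moving atoms. As drawn, Pd5-H1 forms, and C1-H1 breaks; C1 joins Pd5 as part of the bound alkene.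

The drawing leaves three questions open. Does the metal already reach H1 at the start? At the start H1 and C1 are held by Pd5 in an agostic contact, which the drawing does not show. What lies opposite what on Pd5? On Pd5, C2 lies opposite N6 at the start and the former H1 opposite N3 at the end; rearranged forms were not computed. What charge does the whole complex carry? The system is a cation with one charge, taken without a counterion. And how much of the cycle is on the board? The remaining steps of the cycle were left out.

We follow H1 first. In the reactant form C1-H1 is 1.27 Å, at the saddle point 1.64 Å. Pd5-H1 is 1.56 Å at the saddle and 1.52 Å in the product form. Then we read the metal's hold on the chain. Pd5-C1 goes from 2.26 Å in the reactant form to 2.22 Å at the saddle point. Pd5-C2 passes from 2.00 Å in the reactant form to 2.05 Å at the transition state and to 2.18 Å in the product form. Between the two chain carbons we read the bond that joins them. At the transition state C2-C1 comes to 1.42 Å; it is 1.47 Å in the reactant form and 1.38 Å in the product form. Last come the two ring nitrogens. Pd5-N3 is 2.07 Å in the reactant form, 2.15 Å in the transition structure and 2.18 Å in the product form. Pd5-N6 goes from 2.13 Å in the reactant form to 2.11 Å at the saddle and to 2.07 Å in the product form.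

OrbMol v2 was fitted to ωB97M-V/def2-TZVPD; a small network trained at that level on like steps corrected its electronic energies. Now we turn to the energy column. Gas-phase electronic energy is meant, counted from the starting form, where nothing else is named. The step carries a 1.4 kcal/mol barrier in electronic energy. The barrier belongs to a single starting conformer. Next on the board goes a free energy barrier of 2.5 kcal/mol at 298 K and one atmosphere (Grimme's treatment of low modes). Thermal terms come from the uncorrected potential. The second minimum sits 3.7 kcal/mol below the first in electronic energy. In free energy at 298 K the end lies at -2.4 kcal/mol against the start. We add two notes in the margin. One barrier of the step, forward or back, is near the error of the method. The electronic energies include no zero-point energy, while a hydrogen moves in this step.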